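How far along its path does the saddle point lie when this bicyclic adduct gives off carbon dioxide, and where does that stand among steps of its kind?

Start with the groups on the labelled reactant, `COC(=O)[C:9]1=[CH:8][C@H:3]2[O:7][C:2](=O)[C@@H:5]1[C:1](C)=[C:11]2OC`. The atoms that react are C5, C2, C3 and O7. C5 carries a hydrogen and has three neighbours in the skeleton: C2, C9 and C1. C9 bears the ester group, and C1 bears the methyl group. C3 also carries a hydrogen, and its neighbours are O7, C8 and C11. C11 bears the methoxy group, and C8 carries only a hydrogen. C2 carries a doubly bonded oxygen and is joined to O7 by a single bond. So the ester and methyl groups stand next to C5, and the methoxy group stands next to C3.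

Now take the connections as a whole. C3 and C5 are the two bridgehead atoms. Three bridges of two atoms each join them: C8 and C9, C11 and C1, O7 and C2. The first two bridges are carbon-carbon double bonds as drawn, C9-C8 and C1-C11. The third holds the oxygen and the carbonyl carbon.

With those atoms in mind, here is the whole step as drawn: `COC(=O)[C:9]1=[CH:8][C@H:3]2[O:7][C:2](=O)[C@@H:5]1[C:1](C)=[C:11]2OC>>COC(=O)[c:9]1[cH:8][cH:3][c:11](OC)[c:1](C)[cH:5]1.O=[C:2]=[O:7]`.

As drawn, from left to right, this step is a retro-Diels-Alder loss of carbon dioxide from the bicyclic adduct of a 2-pyrone and an alkyne.

Let us follow the atoms through it. Two bonds break, C5-C2 and C3-O7, and they break in the same step. The drawing shows no new connection between atoms. The bridge of O7 and C2 leaves as a unit, and with its other oxygen it is the carbon dioxide on the right. In that molecule O7-C2 rises to a double bond.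

What stays behind is a ring of six carbons, reading round from C9 through C8, C3, C11 and C1 to C5. That ring is a benzene ring. C5-C9, C5-C1, C8-C3 and C3-C11 were single bonds in the reactant, and each gains double-bond character. C9-C8 and C1-C11 are now ring bonds of the same benzene ring. Every substituent stays where it was: the ester group on C9, the methoxy group on C11 and the methyl group on C1. C3, C5 and C8 each keep their hydrogen.

How far a bond has come means the share that it has made of its change in Wiberg bond order between the path's two ends; energies are electronic, at B3LYP-D3(BJ)/def2-SVP, in the gas phase, counted from the minimum at the reactant end of the path. 15.0 kcal/mol is the barrier, -56.2 kcal/mol the reaction energy. The saddle point has C5-C2 at 1.71 Å (bond order 0.69) and C3-O7 at 1.92 Å (bond order 0.46). The 372 steps of its class, computed alike, have a median of 39% for how far the two breaking bonds have come at the saddle point, and eight of ten lie between 36% and 41%; here it is 37% on the mean: this step lies at the lower edge of that span, within a point of its end. Of these steps the half with a reaction energy of -53.4 kcal/mol or under has its saddle points at a median of 39%, the other half at 39%: within a point of each other: in this class the two halves do not part; this step is of the more downhill half. Its class beside two others computed alike, in the order of their median reaction energies; each gives that median and the median of how far the bonds have come at the saddle points: this step's class, 372 steps: -53.4 kcal/mol, 39%; a haloboration of an alkyne, boron and the halogen adding to one side over four centres, 35 steps: -12.2 kcal/mol, 41%; an addition of a carboxylic acid to a carbodiimide over a ring of six, giving the O-acylisourea, 47 steps: -5.9 kcal/mol, 48%. Over the steps of this step's class the bond in C5-C2's place is the further along at the saddle point in 0 of every 100, the one in C3-O7's place in 83; in 17 the two are level or no call can be made; in this step C3-O7 is the further along. Within 3 points of the median of this step's class: there lie eight of ten or more of its steps, and so much a next step of the class has to allow for.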